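The step reads `[Ni:3](<-[C:1]1N(c2c(cccc2C)C)C=CN1c1c(cccc1C)C)([CH2:2][CH2:4]c1c(ccc([C@@H]2[C@@H](CO)c3ccccc3O2)c1)O)[Br:5]>>[NiH:3]<-1(<-[C:1]2N(C=CN2c2c(C)cccc2C)c2c(cccc2C)C)(<-[CH2:2]=[CH:4]1c1c(ccc(c1)[C@H]1Oc2c([C@@H]1CO)cccc2)O)[Br:5]`. Walk in from the hydroxymethyl end: that group sits on a carbon of the five-membered oxygen ring of a dihydrobenzofuran, the next carbon of that ring, bonded to the ring oxygen, holds a phenol ring, and the phenol carbon beside the one bearing the hydroxyl holds C4. C4 carries H4 and is bonded to C2, and C2 is bonded to Ni3. What happens here is the loss of a beta hydrogen from a nickel alkyl to the metal. At the start Ni3 carries a dixylyl imidazolylidene carbene and bromide. Coordinates and energies were obtained with OrbMol v2 (a neural network potential). By the drawing, Ni3-H4 forms, and C4-H4 breaks; C4 joins Ni3 as part of the bound alkene. The drawing leaves it out, but at the start H4 and C4 are already held by Ni3, an agostic contact.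

The forecaster was given the drawing, the kind of step, the method and a note on the starting form, but no number. The forecaster read the start as a neutral nickel alkyl whose open site was already filled by the C4-H4 bond, with no ligand to lose and only a short slide for H4 onto Ni3. The cost, it reasoned, would be small, mainly the loss of the C4-H4 bond before the metal hydride and the side-on alkene had fully developed. It took the strongly donating carbene to weaken Ni3-C2, and bromide, a poor competitor, to favour the hydride forming across from it. The xylyl rings, it judged, crowded the metal somewhat but left the pocket open, and would change little along so short a path. It expected the aryl ring on C4 to conjugate with the growing alkene, as in a styrene, and to help the late part of the path, while the hydroxyl and the dihydrobenzofuran stayed spectators. It settled on a small barrier, a late saddle point with Ni3-H4 already near its final length, and a mildly uphill end, a carbon-hydrogen bond being traded for a nickel hydride and a modest alkene bond.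

OrbMol v2 was fitted to ωB97M-V/def2-TZVPD; a small network trained at this level on similar steps corrected its electronic energies. All three points were computed with paired spins, as a singlet. The measure is gas-phase electronic energy, from the first minimum, if nothing else is said. The hydrogen shift takes a climb of 3.2 kcal/mol in electronic energy to the saddle point. The barrier rests on a single initial conformer. For the barrier in electronic energy the forecast was 7.0 kcal/mol, 3.8 kcal/mol too high. The same step carries an activation barrier of 3.5 kcal/mol in free energy (298 K, one atmosphere, low modes after Grimme). Thermal terms come from the uncorrected potential. The end lies 1.3 kcal/mol above the start in electronic energy; in free energy at 298 K the end lies at 1.9 kcal/mol against the start. The guess for the end minus the start in electronic energy, 4.0 kcal/mol, ended up 2.7 kcal/mol too high. One barrier of the step, forward or back, is near the method's error. Zero-point energy is missing from the electronic energies, and a hydrogen moves in this step.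

At the start C2 stands across Ni3 from C1, at the end the former H4 from Br5, and no rearranged form was calculated. C4-H4 is 1.22 Å in the starting form, and in the starting form Ni3-C4 is 2.11 Å. In the starting form the angle C4-H4-Ni3 measures 95°. Ni3-C2 runs from 1.88 Å in the starting form to 2.00 Å at the top of the barrier, and C2-C4 moves from 1.48 Å through 1.40 Å at the top of the barrier to 1.36 Å. In the starting form Ni3-Br5 is 2.30 Å, at the top of the barrier 2.37 Å, in the final form 2.41 Å; at the top of the barrier Ni3-C1 comes to 1.91 Å; it is 1.96 Å in the starting form and 1.87 Å in the final form. In the starting form Ni3-H4 is 1.62 Å, at the top of the barrier 1.44 Å, in the final form 1.43 Å. No length is given for C4-H4 at the transition state, where the method is less certain. For Ni3-H4 at the transition state the guess stood at 1.48 Å, 0.04 Å too long.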